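`CC[C:2]1=[CH:9][S:7][C:4](C)(C)[CH:1]=[CH:3]1`

A: Start with the drawing. C4 carries two methyl groups and is bonded to S7 and C1. C2 carries an ethyl group and is bonded to C3 and C9. C9, C3 and C1 each carry one hydrogen. S7 stands in the ring between C4 and C9. The ring has six atoms.

B: Then S7 has two carbon neighbours, one with the methyl groups and one with a hydrogen. What does the step do to them? Show me the reaction as drawn.

A: The step runs `CC[C:2]1=[CH:9][S:7][C:4](C)(C)[CH:1]=[CH:3]1>>CC/[C:2]([CH:9]=[S:7])=[CH:3]/[CH:1]=[C:4](C)C`. On the right, S7 is bonded to C9 alone, and C4 stands at the end of the chain with both methyl groups. S7-C4 breaks.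

B: And the bonds along the rest of the ring?

A: S7-C9 rises to a double bond. C4-C1 rises to a double bond. C3-C2 rises to a double bond. C1-C3 drops to a single bond. C2-C9 drops to a single bond.

As drawn, from left to right, this step is a six-electron ring opening of a 2H-thiopyran, in which the bond from sulfur to the saturated ring carbon breaks, to an open-chain thiocarbonyl compound with a cis middle double bond.

B: Where do the structures come from?

A: The saddle point and the minima on both sides were optimised at B3LYP-D3(BJ)/def2-SVP. Every other level is a single point on those structures.

B: Two questions, then. How high is the barrier at the level of the optimisation, and what does each of the other levels give for this same saddle point?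

A: The level is B3LYP-D3(BJ)/def2-SVP in the gas phase and the energies are given in electronic energy, unless something else is named; a barrier is counted from the reactant at its lowest located minimum. For the opening of this ring the calculation gives a barrier of 24.5 kcal/mol in electronic energy above the reactant at its lowest located minimum at B3LYP-D3(BJ)/def2-SVP in the gas phase.

B: Now the other basis set on the same functional name.

A: That single point yields a barrier of 23.7 kcal/mol in electronic energy above the reactant at its lowest located minimum at B3LYP-D3(BJ)/6-31G(d)//B3LYP-D3(BJ)/def2-SVP in the gas phase.

B: And the remaining two levels, one after another?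

A: The next single point shows a barrier of 31.4 kcal/mol in electronic energy above the reactant at its lowest located minimum at M06-2X/def2-TZVP//B3LYP-D3(BJ)/def2-SVP in the gas phase. The last one shows a barrier of 29.6 kcal/mol in electronic energy above the reactant at its lowest located minimum at PBE0-D3(BJ)/def2-TZVP//B3LYP-D3(BJ)/def2-SVP in the gas phase.

B: Now the two ends of the step. What separates the ring from the open chain?

A: The step has a reaction energy in electronic energy between the separate, relaxed molecules of the two sides at B3LYP-D3(BJ)/def2-SVP in the gas phase that comes to 10.5 kcal/mol. Beside it stands a reaction energy in electronic energy between the separate, relaxed molecules of the two sides at B3LYP-D3(BJ)/6-31G(d)//B3LYP-D3(BJ)/def2-SVP in the gas phase that comes to 9.3 kcal/mol. Then comes a reaction energy in electronic energy between the separate, relaxed molecules of the two sides at M06-2X/def2-TZVP//B3LYP-D3(BJ)/def2-SVP in the gas phase that comes to 15.4 kcal/mol. The fourth entry is a reaction energy in electronic energy between the separate, relaxed molecules of the two sides at PBE0-D3(BJ)/def2-TZVP//B3LYP-D3(BJ)/def2-SVP in the gas phase that comes to 15.5 kcal/mol.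

B: Back to the saddle point. Set each barrier against the one from the level of the optimisation, in the same order.

A: Set against B3LYP-D3(BJ)/def2-SVP, B3LYP-D3(BJ)/6-31G(d)//B3LYP-D3(BJ)/def2-SVP moves the barrier, counted from the reactant at its lowest located minimum, by 0.8 kcal/mol, which counts as about the same, both in electronic energy in the gas phase.

B: The next one?

A: Set against B3LYP-D3(BJ)/def2-SVP, M06-2X/def2-TZVP//B3LYP-D3(BJ)/def2-SVP raises the barrier, counted from the reactant at its lowest located minimum, by 6.9 kcal/mol, both in electronic energy in the gas phase.

B: And the last?

A: Set against B3LYP-D3(BJ)/def2-SVP, PBE0-D3(BJ)/def2-TZVP//B3LYP-D3(BJ)/def2-SVP raises the barrier, counted from the reactant at its lowest located minimum, by 5.1 kcal/mol, both in electronic energy in the gas phase.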